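In `Cl[C:8]#[N+:4][N-:6]c1ccccc1` a chlorine atom sits on C8, a phenyl ring sits on N6, and N4 stands between these two atoms with no substituent of its own. In `CC/[CH:7]=[CH:1]/C` the double bond C7-C1 carries one alkyl group at each end: an ethyl group on C7 and a methyl group on C1. The outer atoms of the chain C8, N4, N6 can add across this double bond in two ways, and each way closes a ring of five atoms. Path 2 is drawn as `Cl[C:8]#[N+:4][N-:6]c1ccccc1.CC/[CH:7]=[CH:1]/C>>CC[C@@H:7]1[C:8](Cl)=[N:4][N:6](c2ccccc2)[C@H:1]1C`. Here C8-C7 and N6-C1 form, and the chlorine-bearing carbon joins the ethyl-bearing carbon. Path 1 is drawn as `Cl[C:8]#[N+:4][N-:6]c1ccccc1.CC/[CH:7]=[CH:1]/C>>CC[C@@H:7]1[N:6](c2ccccc2)[N:4]=[C:8](Cl)[C@H:1]1C`. Here C8-C1 and N6-C7 form, and the chlorine-bearing carbon joins the methyl-bearing carbon. In both, C7-C1 drops to a single bond and C8-N4 drops from a triple to a double bond. The two rings differ in one respect. In `CC[C@@H:7]1[C:8](Cl)=[N:4][N:6](c2ccccc2)[C@H:1]1C` the methyl-bearing carbon is bonded to N6 and the ethyl-bearing carbon to C8, while in `CC[C@H]1[C@H](C)C(Cl)=NN1c1ccccc1` these two positions are exchanged.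

The forecaster reasoned that C1 and C7 would be nearly identical electronically. It reasoned that the frontier-orbital coefficients on these two carbons would be almost equal. The forecaster thought that the ethyl group would differ only slightly from the methyl group. The forecaster expected that the two barriers would come out the same. What follows is electronic energy at ωB97M-V/def2-TZVP on geometries from B3LYP-D3(BJ)/def2-SVP in the gas phase, with each barrier counted from the separated molecules, wherever nothing else is named. The blind forecast that the two barriers would come out about the same holds: the barrier in electronic energy above the separated molecules at ωB97M-V/def2-TZVP//B3LYP-D3(BJ)/def2-SVP in the gas phase on path 2, 3.7 kcal/mol, and that on path 1, 3.9 kcal/mol, are about the same.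

The next question is how far the new bonds have come at each transition state, where the reacting atoms form a ring of five atoms. By bond order is meant the Wiberg bond order in the IAO basis, at B3LYP-D3(BJ)/def2-SVP. The optimised structure on the first route places the forming bonds at 2.38 Å for C8-C7 and 2.59 Å for N6-C1 at the transition state of path 2. In terms of bond order, C8-C7 has covered 20% of the way to its product bond order, and N6-C1 has covered 14% of the way to its product bond order. The rival saddle point has 2.38 Å for C8-C1 and 2.57 Å for N6-C7 at the transition state of path 1. Its bond orders tell the same kind of story in their own figures: C8-C1 has covered 20% of the way to its product bond order, and N6-C7 has covered 15% of the way to its product bond order. The transition state is early in both paths.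

Set side by side, the barrier in electronic energy above the separated molecules at ωB97M-V/def2-TZVP//B3LYP-D3(BJ)/def2-SVP in the gas phase of path 1 and that of path 2 lie 0.2 kcal/mol apart, which counts as about the same. Path 2 and path 1 lie too close to name a winner. Beside these barriers stands a second pair: the barrier in electronic energy above the separated molecules at B3LYP-D3(BJ)/def2-SVP in the gas phase on path 2, -0.6 kcal/mol, and that on path 1, -0.4 kcal/mol, are about the same. At the product side, the reaction energy in electronic energy between the separate, relaxed molecules of the two sides at ωB97M-V/def2-TZVP//B3LYP-D3(BJ)/def2-SVP in the gas phase on path 2, -77.5 kcal/mol, and that on path 1, -77.8 kcal/mol, are about the same.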